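The alkene `c1coc([C:3]2=[CH:4]CCCC2)n1` carries an oxazole ring on C3, bonded through the ring carbon that lies between oxygen and nitrogen, and C4, the other end of its double bond, bears one hydrogen. The second reactant, `[CH:7]#[N+:6][S-:1]`, has one hydrogen on C7, a triple bond C7-N6, and S1 bonded to N6, with a formal positive charge on N6 and a formal negative charge on S1. The reaction as drawn is `[CH:7]#[N+:6][S-:1].c1coc([C:3]2=[CH:4]CCCC2)n1>>c1coc([C@@:3]23CCCC[C@@H:4]2[S:1][N:6]=[CH:7]3)n1`. The step drawn here, read from left to right, is a 1,3-dipolar cycloaddition of a nitrile sulfide to an alkene. The carbocycle of the alkene has six members. In the product, `c1coc([C@@:3]23CCCC[C@@H:4]2[S:1][N:6]=[CH:7]3)n1`, C7-C3 forms, joining the carbon end of the nitrile sulfide to the alkene carbon that bears the oxazole ring, and S1-C4 forms, joining the sulfur end to the alkene carbon that bears the hydrogen. C3-C4 drops to a single bond. C7-N6 is drawn as a double bond, and neither N6 nor S1 carries a formal charge. The new ring has five members, with sulfur and nitrogen as neighbours, and it shares one carbon-carbon bond with the carbocycle. C3 has four carbon neighbours, one of them in the oxazole ring. C4 keeps its hydrogen and has S1 as a neighbour, and C7 keeps its hydrogen. C3 and C4 are drawn as stereocentres. All energies are electronic energies in the gas phase; one set of geometries, optimised at B3LYP-D3(BJ)/def2-SVP, serves both levels; reaction energies are differences between the separate, relaxed molecules of the two sides. This step's reaction energy reads -30.2 kcal/mol at B3LYP/def2-SVP and -40.3 kcal/mol at B3LYP-D3(BJ)/def2-SVP; that is a shift of -10.1 kcal/mol. Among the 792 steps counted for this class, the shift has a median of -10.1 kcal/mol, eight of ten from -11.9 kcal/mol to -8.1 kcal/mol; this step is among those counted and lies inside that span. As to a further step of the class, take 10.1 kcal/mol off its reaction energy at B3LYP/def2-SVP to estimate the one at B3LYP-D3(BJ)/def2-SVP, usually to within 2.0 kcal/mol, that span's farthest reach from its median; such a margin covers the move from one level to the other and says nothing of the error left at the second. Worked on this step, -30.2 kcal/mol less 10.1 kcal/mol makes -40.3 kcal/mol: the value at B3LYP-D3(BJ)/def2-SVP, to the tenth.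

How often such an estimate holds was counted on some computed cases of the class; for further cases it may hold less often.

With the geometries unchanged, a better level, ωB97M-V/def2-TZVP, gives this step a reaction energy of -48.5 kcal/mol.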